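The bonds that have to be made and broken can be read, by their atom labels, from the reaction as drawn: `Clc1ccc(-[n:3]2[n:8][n:2][c:7](-c3ccccc3)[n:1]2)cc1>>Clc1ccc([N-:3][N+:1]#[C:7]c2ccccc2)cc1.[N:8]#[N:2]`. As drawn, from left to right, this step is a loss of dinitrogen from a 2-substituted tetrazole to a nitrile imine. Two bonds break, C7-N2 and N3-N8, and no bond forms between atoms that were apart on the left side. That left side is one molecule, a five-membered ring of four nitrogen atoms and one carbon atom, with the atoms in the order N3, N8, N2, C7, N1. N3 carries a para-chlorophenyl group, attached through the ring carbon opposite the chlorine, and C7, the one carbon of the five-membered ring, carries an unsubstituted phenyl group. Each broken bond joins one of these substituted atoms to the pair N8 and N2: C7-N2 at the carbon, N3-N8 at the nitrogen. Cutting both opens the ring and parts it into two fragments, so the right side holds two molecules. One is dinitrogen, made of N8 and N2, and N8-N2 is drawn there as a triple bond. The other is an open chain of three atoms running from N3 through N1 to C7, with an aryl group at each end. In that chain C7-N1 is drawn as a triple bond. N3 bears a formal negative charge and N1 a formal positive charge, whereas the ring on the left side is drawn with no formal charge.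

Both reaction energies are differences between the separate, relaxed molecules of the two sides, product side less reactant side; in this class one molecule becomes two; the level is B3LYP-D3(BJ)/def2-SVP in the gas phase, for geometries and harmonic frequencies too. This step has an electronic reaction energy of 20.9 kcal/mol; with zero-point energy it stands at 15.8 kcal/mol: a correction of -5.1 kcal/mol. Zero-point energy is what vibrations hold even at absolute zero; one molecule ends as two, so some vibrations have turned into free motion, and the product side holds less zero-point energy. Over all 8,144 computed steps in which one molecule becomes two, whatever their class, none larger than 24 non-hydrogen atoms, the corrections centre on a median of -3.8 kcal/mol, with four in five between -5.0 kcal/mol and -2.4 kcal/mol; a step of an unknown class can go by this: take 3.8 kcal/mol off its electronic reaction energy, give or take 1.4 kcal/mol. Counting this class alone, 274 steps give a median correction of -5.2 kcal/mol, four in five between -5.4 kcal/mol and -4.8 kcal/mol; the step told here stands inside that range. To estimate the reaction energy with zero-point energy of a further step of this class, take 5.2 kcal/mol off its electronic reaction energy and allow 0.4 kcal/mol (how far that range reaches from its median); neither margin says how accurate a reaction energy is at this level: each measures the spread of the correction. Worked on this step, the rule by the count of molecules gives 17.1 kcal/mol; computed: 15.8 kcal/mol; 1.3 kcal/mol apart, inside the count's margin of 1.4 kcal/mol. With the class known, 20.9 kcal/mol less 5.2 kcal/mol comes to 15.7 kcal/mol, which leaves 0.1 kcal/mol to the computed 15.8 kcal/mol, inside the class's margin of 0.4 kcal/mol; on this step the class's rule is the closer of the two.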